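`CCCC[S:1][O:2][CH2:8][C:9]#[CH:3]`

You start with a butyl chain on S1 and, on O2, a methylene group, C8, that carries the alkyne C9 and C3, in `CCCC[S:1][O:2][CH2:8][C:9]#[CH:3]>>CCCC[S@@:1]([CH:3]=[C:9]=[CH2:8])=[O:2]`. As drawn, from left to right, this step is a [2,3]-sigmatropic rearrangement of a propargylic sulfenate to an allenyl sulfoxide. What do the reacting atoms hold in the reactant? S1 is a divalent sulfur with two single bonds, one to the butyl chain and one to O2. O2 has two single bonds as well, to S1 and to C8, and so it links the sulfur to the carbon part of the molecule. C8 bears two hydrogens and joins O2 to C9. C9 bears no hydrogen and stands at the inner end of the triple bond, while C3 stands at the outer end and bears one hydrogen. You can see that the butyl chain is unbranched and that the propargylic unit carries no further substituent. Which bonds must change? Follow the labels and you find one bond made and one bond lost: C3-S1 forms, and C8-O2 breaks. Sulfur thus ends up on the terminal alkyne carbon, and oxygen parts from its methylene group. At the saddle point the reacting atoms S1, O2, C8, C9 and C3 form a ring of five atoms. What is new in the product? C9-C8 rises to a double bond and C3-C9 drops to a double bond, so C3, C9 and C8 make an allene. O2-S1 rises to a double bond, and S1 now bears the butyl chain, O2 and C3. Geometries from B3LYP-D3(BJ)/def2-SVP; on them electronic energies in the gas phase, barriers from the reactant at its lowest located minimum. This step's barrier is 24.4 kcal/mol at M06-2X/def2-TZVP and 22.5 kcal/mol at ωB97M-V/def2-TZVP: it moves by -1.9 kcal/mol. Among the 42 steps of its class computed alike the median move is -1.7 kcal/mol; between -2.4 kcal/mol and -1.3 kcal/mol lie eight of ten: this step lies inside that span. For a next step of this class computed alike: add the class's median to the barrier at M06-2X/def2-TZVP and allow for 0.7 kcal/mol: in eight of ten or more of these steps the sum lay that near the barrier at ωB97M-V/def2-TZVP. For this step the sum is 22.7 kcal/mol and the barrier at ωB97M-V/def2-TZVP 22.5 kcal/mol: 0.2 kcal/mol apart, within the allowance; with nothing added the two barriers lie 1.9 kcal/mol apart; this step is itself among the 42 steps counted.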